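`COC(=O)C[N+:5](=[CH2:8])[O-:9].C/[CH:1]=[CH:7]\CC#N`

The task is to follow the step below along its computed path, from the two reactants to the ring that it closes, and to state where the transition state lies and what its barrier is.

The ring of atoms in which the bonds change has five members: C8, N5 and O9 from one partner, C1 and C7 from the other. The reaction as drawn is `COC(=O)C[N+:5](=[CH2:8])[O-:9].C/[CH:1]=[CH:7]\CC#N>>COC(=O)C[N:5]1[CH2:8][C@H:1](C)[C@H:7](CC#N)[O:9]1`. The step drawn here, read from left to right, is a 1,3-dipolar cycloaddition of a nitrone to an alkene.

In the nitrone `[CH2:8]=[N+:5]([O-:9])CC(=O)OC`, N5 carries the formal positive charge and O9 the formal negative charge. N5 is double-bonded to the methylene carbon C8 and single-bonded to O9, and its third substituent is a methylene group that bears the ester group. In the alkene `C/[CH:1]=[CH:7]\CC#N`, C1 and C7 are joined by a double bond. C1 bears a methyl group and C7 a methylene group carrying the cyano group, and these two substituents stand cis across the double bond as drawn.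

Two bonds form: C8-C1 and O9-C7. C8-N5 drops to a single bond, and C1-C7 drops to a single bond as well. N5-O9 is drawn single on both sides of the arrow. The product ring runs N5, C8, C1, C7, O9 and back to N5, the ester side chain remains on N5, and neither N5 nor O9 carries a formal charge there. The transition state has the endo shape, with the methyl group as the reference group.

The path runs in one stage. The setting, unless another is named: electronic energy, B3LYP-D3(BJ)/def2-SVP, the gas phase, with a barrier measured from the complex of the two partners. By bond order is meant the Wiberg bond order in the IAO basis.

Where does the transition state lie? 47% of the stretch of the path in which the bonds change lies before the transition state. Early or late is judged here by the bond orders: on average the two forming bonds have come 40% of their way at the transition state (early under 40%, late over 60%), which makes it central; the place on the way, in per cent of the stretch, is a second measure.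

How high is the climb to it? In the calculation the climb comes out as a 14.7 kcal/mol barrier at B3LYP-D3(BJ)/def2-SVP in the gas phase, in electronic energy, above the complex of the two partners, and as a 19.5 kcal/mol barrier at ωB97M-V/def2-TZVP//B3LYP-D3(BJ)/def2-SVP in the gas phase, in electronic energy, above the complex of the two partners.

What do C8-C1 and O9-C7 measure in the middle of the stretch in which they form? 49% of the way along the stretch of the path in which the bonds change, the electronic energy at B3LYP-D3(BJ)/def2-SVP in the gas phase lies 14.6 kcal/mol above the complex of the two partners; C8-C1 measures 2.09 Å (bond order 0.46), O9-C7 measures 2.14 Å (0.36).

And where do the same atoms stand in the closing part of that stretch? 98% of the way along that stretch, the energy lies at -14.1 kcal/mol; C8-C1 measures 1.58 Å (bond order 0.94), O9-C7 measures 1.61 Å (0.85).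

The path goes on beyond the point at 98% of that stretch: the energy there is still 7.6 kcal/mol above the minimum at the product end of the path. The calculation gives a reaction energy of -21.7 kcal/mol at B3LYP-D3(BJ)/def2-SVP in the gas phase, in electronic energy, between the minima at the two ends of the path.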